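`CS[C:6](=[S:2])[O:7][c:4]1ccccc1-c1ccc(F)cc1`

Two bonds define this case: C4-S2 has to form and C4-O7 has to break. The step as drawn is `CS[C:6](=[S:2])[O:7][c:4]1ccccc1-c1ccc(F)cc1>>CS[C:6]([S:2][c:4]1ccccc1-c1ccc(F)cc1)=[O:7]`. As drawn, from left to right, this step is a 1,3 shift of an aryl group from oxygen to sulfur in O-aryl thiono compounds.

Reading the reactant from left to right, a methyl group is bonded to a sulfur atom, and that sulfur is joined to C6. C6 also carries S2 through a double bond and O7 through a single bond. O7 is joined to C4, a carbon of a benzene ring. The ring carbon next to C4 bears a second benzene ring, and that second ring has a fluorine atom para to the bond between the rings. In the product, C4 is joined to S2, S2 is joined to C6 through a single bond, and C6 carries O7 through a double bond. The sulfur with the methyl group is attached to C6 in both structures. So the aryl group that contains C4 leaves O7 and arrives at S2. In the same step O7-C6 rises to a double bond and C6-S2 drops to a single bond. The fluorine-bearing ring and the methyl group stand apart from these changes: in the drawing, no bond of theirs forms or breaks.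

The drawn ends say nothing on the path between them, and the discussion therefore follows it from the reactant end to the product end. Two conventions apply. What follows is electronic energy at B3LYP-D3(BJ)/def2-SVP in the gas phase, with each barrier counted from the minimum at the reactant end of the path, wherever nothing else is named. By bond order is meant the Wiberg bond order in the IAO basis, by charge the IAO charge.

The atom to watch is C4, joined to O7 in the reactant and to S2 in the product. 26% into the stretch of the path in which the bonds change, the electronic energy at B3LYP-D3(BJ)/def2-SVP in the gas phase stands at 32.5 kcal/mol above the minimum at the reactant end of the path; C4-S2 is 2.46 Å long (bond order 0.21), C4-O7 is 1.66 Å long (0.72).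

Where on the path does the transition state for the shift of C4 from O7 to S2 lie? The transition state is reached at 49% of the stretch of the path in which the bonds change. For C4-S2 and C4-O7, early or late is judged here by the bond orders: on average the two forming and breaking bonds have come 54% of their way at the transition state (early under 40%, late over 60%), which makes it central; the place on the way, in per cent of the stretch, is a second measure.

The next point of the path to look at again concerns C4-S2 and C4-O7. 50% into the stretch of the path in which the bonds change, the electronic energy at B3LYP-D3(BJ)/def2-SVP in the gas phase stands at 40.8 kcal/mol above the minimum at the reactant end of the path; C4-S2 is 2.32 Å long (bond order 0.53), C4-O7 is 1.90 Å long (0.39). The point at 50% of that stretch is not the path's end: its energy stands 52.6 kcal/mol above the minimum at the product end of the path. The step as drawn has a reaction energy of -11.8 kcal/mol at B3LYP-D3(BJ)/def2-SVP in the gas phase, in electronic energy, between the minima at the two ends of the path.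

How high is the barrier between C4 on O7 and C4 on S2? The calculation gives a barrier of 40.8 kcal/mol at B3LYP-D3(BJ)/def2-SVP in the gas phase, in electronic energy, above the minimum at the reactant end of the path. Beside it stands a barrier of 42.5 kcal/mol at ωB97M-V/def2-TZVP//B3LYP-D3(BJ)/def2-SVP in the gas phase, in electronic energy, above the minimum at the reactant end of the path.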